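How high is the barrier of `C[C:2](=[CH2:6])[C:4](F)=[CH2:9].CN(C)C(=O)C[CH:7]=[O:8]>>CN(C)C(=O)C[C@H:7]1[CH2:9][C:4](F)=[C:2](C)[CH2:6][O:8]1`, and how much does that number depend on the level of theory?

Let us start with the bonds that have to be made, because the drawing tells us those directly. C9-C7 forms, joining a methylene end of the diene to the aldehyde carbon. C6-O8 forms, joining the other methylene end to the aldehyde oxygen. Now look at the double bonds of the two molecules. C9-C4 drops to a single bond, C2-C6 drops to a single bond, and C7-O8 drops to a single bond. C4-C2, drawn single on the left, rises to a double bond. The product therefore has a six-membered ring made of O8, C7, C9, C4, C2 and C6, with fluorine on C4, a methyl group on C2 and the dimethylamide side chain on C7.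

The step drawn here, read from left to right, is a hetero-Diels-Alder reaction of a diene with a heterodienophile.

The saddle point and the minima on both sides were optimised at B3LYP-D3(BJ)/def2-SVP. There the reacting atoms of the saddle point form a ring of six atoms, and the shape is endo. Two questions are open now: how high is the barrier, and what is the reaction energy?

Energies are given in electronic energy at B3LYP-D3(BJ)/def2-SVP in the gas phase and a barrier is counted from the separated molecules, unless something else is named. The calculation gives a 17.9 kcal/mol barrier at B3LYP-D3(BJ)/def2-SVP in the gas phase, in electronic energy, above the separated molecules. For the whole step it finds a -29.1 kcal/mol reaction energy at B3LYP-D3(BJ)/def2-SVP in the gas phase, in electronic energy, between the separate, relaxed molecules of the two sides.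

Now take the other levels one at a time, each a single point on those geometries. The next level has the same basis set as the geometry's own level and another functional. What does it say about the two questions? On those geometries the calculation yields a 20.4 kcal/mol barrier at ωB97X-D/def2-SVP//B3LYP-D3(BJ)/def2-SVP in the gas phase, in electronic energy, above the separated molecules. Its answer for the whole step is a -35.0 kcal/mol reaction energy at ωB97X-D/def2-SVP//B3LYP-D3(BJ)/def2-SVP in the gas phase, in electronic energy, between the separate, relaxed molecules of the two sides. From B3LYP-D3(BJ)/def2-SVP to ωB97X-D/def2-SVP//B3LYP-D3(BJ)/def2-SVP the barrier, counted from the separated molecules, rises by 2.5 kcal/mol; both barriers are in electronic energy in the gas phase.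

The last level keeps that functional and has another basis set. What are its two numbers? On the same geometries the calculation now yields a 23.1 kcal/mol barrier at ωB97X-D/6-311+G(d,p)//B3LYP-D3(BJ)/def2-SVP in the gas phase, in electronic energy, above the separated molecules. For the whole step it has a -29.1 kcal/mol reaction energy at ωB97X-D/6-311+G(d,p)//B3LYP-D3(BJ)/def2-SVP in the gas phase, in electronic energy, between the separate, relaxed molecules of the two sides. From B3LYP-D3(BJ)/def2-SVP to ωB97X-D/6-311+G(d,p)//B3LYP-D3(BJ)/def2-SVP the barrier, counted from the separated molecules, rises by 5.2 kcal/mol; both barriers are in electronic energy in the gas phase.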